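The bonds to be made and broken stand in the labelled reaction `C[N:7](C)[NH:3][CH2:5][C:8](=O)O>>[NH:3]=[CH2:5].C[N:7](C)[C:8](=O)O`: N7-C8 forms, C5-C8 and N7-N3 break, and C5-N3 rises to a double bond. Steps of two public data sets, computed anew, with the same pattern of forming, breaking and order-changing bonds between the same elements make up its class.

The single reactant, `C[N:7](C)[NH:3][CH2:5][C:8](=O)O`, is an open-chain molecule in which the four reacting atoms are joined in the sequence N7, N3, C5, C8, with a hydrazine unit at one end and a carboxylic acid group at the other. N7 is the tertiary nitrogen of that unit: it bears two methyl groups and carries no hydrogen. N3 bears one hydrogen and has N7 and C5 as its other two neighbours. C5 is a methylene carbon with two hydrogens, placed between N3 and C8. C8 is the carbon of the carboxylic acid group and bears a carbonyl oxygen and a hydroxyl group. No formal charge is drawn on any atom of the reactant or of either product, and none of the three molecules contains a ring as drawn. The two methyl groups, the carbonyl oxygen and the hydroxyl group stay attached to the atoms that bear them in the reactant, and each hydrogen stays on its atom. At the saddle point the reacting atoms N7, N3, C5 and C8 form a ring of four atoms. The step yields two molecules. One is methanimine, `[CH2:5]=[NH:3]`, whose new double bond C5-N3 leaves C5 with its two hydrogens and N3 with its one. The other is dimethylcarbamic acid, `C[N:7](C)[C:8](=O)O`, whose new bond N7-C8 places the carboxylic acid group on the nitrogen with the two methyl groups.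

The geometries come from B3LYP-D3(BJ)/def2-SVP; the barriers, electronic energies in the gas phase, count from the minimum at the reactant end of the path. The barrier of this step: 64.5 kcal/mol at B3LYP/def2-SVP; 62.8 kcal/mol at B3LYP-D3(BJ)/def2-SVP; the move, -1.7 kcal/mol. Among the 48 steps of its class computed alike the median move is -0.7 kcal/mol; between -1.4 kcal/mol and 0.0 kcal/mol lie eight of ten: this step lies under the lower end of that span. In eight of ten or more of these steps the class's median, added to the barrier at B3LYP/def2-SVP, gave the barrier at B3LYP-D3(BJ)/def2-SVP to within 0.7 kcal/mol: on a next step of the class computed alike allow for that much. This step's own sum, 63.8 kcal/mol, misses its barrier at B3LYP-D3(BJ)/def2-SVP by 1.0 kcal/mol: more than the allowance; taken as it is, the barrier at B3LYP/def2-SVP misses that at B3LYP-D3(BJ)/def2-SVP by 1.7 kcal/mol; this step is one of the 48 steps counted.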